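The forecaster thought of the six-membered ring in the reactant before anything else. The step as drawn runs `C[C@H:2]1[O:5][C:7](=O)[CH2:4][CH:9]=[C:8]1Cc1ccccc1>>C/[CH:2]=[C:8](\Cc1ccccc1)[CH:9]=[CH2:4].O=[C:7]=[O:5]`. As drawn, from left to right, this step is a retro-hetero-Diels-Alder loss of carbon dioxide from a 3,6-dihydro-2-pyranone to a diene.

What do the structures settle by themselves? The ring holds O5, C7, C4, C9, C8 and C2. A methyl group stands on C2, a benzyl group stands on C8, and C7 carries the carbonyl oxygen. C4-C7 and C2-O5 break, and carbon dioxide leaves with C7 and O5. In the drawn product, C4-C9 and C8-C2 rise to double bonds, C9-C8 drops to a single bond, and O5-C7 rises to a double bond.

How high should the barrier be? The forecaster reasoned that six electrons would move in a cyclic array and that the process would be thermally allowed. It reasoned that the new diene would gain conjugation and that the release of a small gas-phase molecule would favour the process. The forecaster thought the benzyl group on C8 would add substitution to the forming diene. Against this help, the forecaster argued that a carbon-oxygen single bond and a carbon-carbon single bond broken in concert would carry an intrinsic cost. The forecaster concluded that this cost would set the barrier. It guessed a single value for that barrier.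

How should the saddle point look? The forecaster reasoned that the carbon-oxygen cleavage would be the more polarised of the two and that the methyl group on C2 would help as positive character developed there. The forecaster pictured an asynchronous transition state, with a guessed length for each breaking bond and C2-O5 stretched further from its starting length. It expected the diene to be still incomplete at that point. The forecaster concluded that the transition state would be central.

What does the calculated saddle point look like? The optimised structure has a single imaginary frequency of 416i cm-1.

Take the carbon-carbon bond next. The path opens with C4-C7 measuring 1.52 Å at the reactant end of the path and reaches C4-C7 measuring 1.74 Å at the transition state. The forecast of 2.20 Å for C4-C7 came out 0.46 Å too long.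

Then the carbon-oxygen bond. It goes from C2-O5 measuring 1.44 Å at the reactant end of the path to C2-O5 measuring 2.24 Å at the transition state. The forecast of 2.10 Å for C2-O5 came out 0.14 Å too short, which counts as a hit.

How far has each bond come at the saddle point? Charges are IAO charges and bond orders are Wiberg bond orders in the IAO basis, at B3LYP-D3(BJ)/def2-SVP. C4-C7 has made 33% of its change in bond order at the transition state, and C2-O5 has made 73% of its change in bond order. On average the two breaking bonds stand at 53% of their change in bond order. The blind forecast that the transition state would be central holds: the transition state is central.

What of the rest of the ring? The calculation has C4-C9 with a bond order of 1.27 at the transition state, C8-C2 with a bond order of 1.41 and C9-C8 with a bond order of 1.43. In the departing fragment stands O5-C7 with a bond order of 1.48.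

How does the path run? The path has a single stage, and along the path C2-O5 changes before C4-C7. Across the saddle point itself, C4-C7 makes up 59% of the stretching of the two breaking bonds in the imaginary mode, and C2-O5 makes up 41% of the stretching of the two breaking bonds in the imaginary mode.

What remains is the energy. Energies are given in free energy (low modes after Grimme, 1 M) at ωB97M-V/def2-TZVP//B3LYP-D3(BJ)/def2-SVP in the gas phase, unless something else is named, and a barrier is counted from the reactant at its lowest located minimum. For the overall step, the calculation arrives at a reaction energy in free energy (low modes after Grimme, 1 M) between the separate, relaxed molecules of the two sides at ωB97M-V/def2-TZVP//B3LYP-D3(BJ)/def2-SVP in the gas phase that comes to -8.8 kcal/mol. The climb to the saddle point comes out as a barrier of 39.6 kcal/mol in free energy (low modes after Grimme, 1 M) above the reactant at its lowest located minimum at ωB97M-V/def2-TZVP//B3LYP-D3(BJ)/def2-SVP in the gas phase. The blind forecast of 34.0 kcal/mol for the barrier in free energy (low modes after Grimme, 1 M) above the reactant at its lowest located minimum at ωB97M-V/def2-TZVP//B3LYP-D3(BJ)/def2-SVP in the gas phase came out 5.6 kcal/mol too low.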